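`COC(OC)[C@@H:9]([C:6](C)=[O:7])[SiH:3](C)C>>COC(OC)/[CH:9]=[C:6](\C)[O:7][SiH:3](C)C`

`C[C:6](=[O:7])[C@H:9](c1ccccn1)[SiH:3](C)C>>C/[C:6]([O:7][SiH:3](C)C)=[CH:9]\c1ccccn1`

The two reactions drawn here belong to one class: read from left to right, each is a 1,3-shift of a silyl group from carbon to oxygen.

The core stays the same in both reactions: a ketone with C6 as its carbonyl carbon, O7 as its oxygen and a methyl group on C6. Next to that carbonyl stands C9, which carries one hydrogen and a dimethylsilyl group; Si3 is bonded to C9, to one hydrogen and to two methyl groups. The dimethoxymethyl member and the 2-pyridyl member react at the same four atoms: Si3, O7, C6 and C9. Si3-O7 forms and Si3-C9 breaks. C6-O7 drops to a single bond and C9-C6 rises to a double bond.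

The one change between the two is the group on C9, an atom of the bond that breaks. In the dimethoxymethyl member that group is a carbon carrying one hydrogen and two methoxy groups. In the 2-pyridyl member it is a pyridine ring. That ring has six ring atoms, one of them nitrogen, and it is attached through the carbon next to the nitrogen. Each product is a silyl enol ether: O7 carries the dimethylsilyl group, C6 keeps its methyl group, and C9 keeps its hydrogen and its varied group.

The two barriers have the same kind of zero: the reactant at its lowest located minimum; the barriers are given in electronic energy, in the gas phase; two barriers that lie 1.0 kcal/mol or less apart count as too close to call; each structure is the one optimised at B3LYP-D3(BJ)/def2-SVP, whatever the level of its energy.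

At B3LYP/def2-SVP the calculation gives 32.5 kcal/mol for the dimethoxymethyl member and 25.9 kcal/mol for the 2-pyridyl member: the two lie 6.6 kcal/mol apart, and the 2-pyridyl member has the lower barrier.

The dimethoxymethyl member's barrier stands at 33.3 kcal/mol and the 2-pyridyl member's at 27.0 kcal/mol at B3LYP-D3(BJ)/def2-SVP, a gap of 6.3 kcal/mol with the 2-pyridyl member as the lower.

Set against B3LYP/def2-SVP, B3LYP-D3(BJ)/def2-SVP moves the dimethoxymethyl member's barrier by +0.8 kcal/mol and the 2-pyridyl member's by +1.1 kcal/mol; the 2-pyridyl member's barrier less the dimethoxymethyl member's makes a gap of -6.6 kcal/mol before the change and of -6.3 kcal/mol after, a move of 0.3 kcal/mol.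

Over 196 counted pairs, made of 185 reactions of this class, by size, the median move is 0.7 kcal/mol for a barrier and 0.5 kcal/mol for a gap, and eight gaps of ten move by 1.2 kcal/mol or less; of the 139 pairs whose gap is called at B3LYP/def2-SVP, the order at B3LYP-D3(BJ)/def2-SVP is the same in 109, the reverse in 2 and too close to call in 28; this pair is among those counted.

Where a further pair of the class comes in, the estimate of the gap at B3LYP-D3(BJ)/def2-SVP is the gap at B3LYP/def2-SVP, to within 1.2 kcal/mol in eight cases of ten; a barrier by itself moves by 0.7 kcal/mol in the median, more than a gap (0.5 kcal/mol) but less than twice as far; these numbers leave aside how near either level comes to the truth.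

Worked on this pair: a move of 0.3 kcal/mol, within the allowance of 1.2 kcal/mol; the 2-pyridyl member has the lower barrier at B3LYP/def2-SVP and at B3LYP-D3(BJ)/def2-SVP alike: the order holds.

How often such an estimate holds was counted on some computed cases of the class; for further cases it may hold less often.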